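Two formate esters are drawn, `COC(=O)c1ccc([CH2:8][CH2:5][O:4][CH:1]=[O:6])cc1` and `CC(C)C[CH2:8][CH2:5][O:4][CH:1]=[O:6]`. In each, O4 joins the formyl carbon C1 to the methylene carbon C5, O6 is the carbonyl oxygen on C1, and C5 is bonded to C8, which bears H8. The one difference is the group on C8: 4-(methoxycarbonyl)phenyl in one member, isobutyl in the other. The varied group sits directly on an atom that loses a bond.

Which bonds change? The two reactions are `COC(=O)c1ccc([CH2:8][CH2:5][O:4][CH:1]=[O:6])cc1>>COC(=O)c1ccc([CH:8]=[CH2:5])cc1.[O:4]=[CH:1][OH:6]` and `CC(C)C[CH2:8][CH2:5][O:4][CH:1]=[O:6]>>CC(C)C[CH:8]=[CH2:5].[O:4]=[CH:1][OH:6]`. H8-O6 forms, while H8-C8 and C5-O4 break. C8-C5 and O4-C1 each rise to a double bond, and C1-O6 drops to a single bond. The reacting atoms form a ring of six atoms at the transition state.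

What should the group on C8 do to the barrier? The forecaster reasoned that the isobutyl chain would give C8 only weak help. The forecaster expected the ring on C8 to conjugate with the emerging double bond at the transition state. The forecaster argued that the ester on the ring would make H8 easier to hand over to O6. The forecaster concluded that the 4-(methoxycarbonyl)phenyl member would have the lower barrier, and it guessed a size for that gap.

For the energies, barriers are counted from the reactant at its lowest located minimum; unless something else is named they are given in electronic energy, in the gas phase, at ωB97M-V/def2-TZVP//B3LYP-D3(BJ)/def2-SVP. On the two barriers, the blind forecast that the 4-(methoxycarbonyl)phenyl member would have the lower barrier holds: the barrier in electronic energy above the reactant at its lowest located minimum at ωB97M-V/def2-TZVP//B3LYP-D3(BJ)/def2-SVP in the gas phase for the 4-(methoxycarbonyl)phenyl member, 49.8 kcal/mol, is lower than that for the isobutyl member, 53.0 kcal/mol. As to the size of the gap, the blind forecast of 3.5 kcal/mol for the gap by which the 4-(methoxycarbonyl)phenyl member would lie below the other, both barriers taken in electronic energy above the reactant at its lowest located minimum at ωB97M-V/def2-TZVP//B3LYP-D3(BJ)/def2-SVP in the gas phase, came out 0.3 kcal/mol too large, which counts as a hit. In the calculation, the barrier in electronic energy above the reactant at its lowest located minimum at ωB97M-V/def2-TZVP//B3LYP-D3(BJ)/def2-SVP in the gas phase of the isobutyl member lies 3.2 kcal/mol above that of the 4-(methoxycarbonyl)phenyl member.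

What do the two transition states look like? The group stands on C8. The bond to ask about is then H8-C8. H8-C8 at the transition state of the isobutyl member, 1.31 Å, is shorter than that bond at the transition state of the 4-(methoxycarbonyl)phenyl member, 1.37 Å. H8 goes to O6. H8-O6 at the transition state of the isobutyl member, 1.33 Å, is longer than that bond at the transition state of the 4-(methoxycarbonyl)phenyl member, 1.25 Å. The remaining bond that breaks is C5-O4. C5-O4 at the transition state of the isobutyl member, 2.02 Å, is longer than that bond at the transition state of the 4-(methoxycarbonyl)phenyl member, 1.90 Å.

What charge sits on the reacting atoms? Bond orders are Wiberg bond orders in the IAO basis and charges are IAO charges, at B3LYP-D3(BJ)/def2-SVP. The two members are about the same in the charge on H8 and the charge on C5, all at the transition state. At C8, the charge on C8 at the transition state of the 4-(methoxycarbonyl)phenyl member, -0.34 e, is more negative than that at the transition state of the isobutyl member, -0.31 e. Among the oxygens, the charge on O4 at the transition state of the isobutyl member, -0.46 e, is more negative than that at the transition state of the 4-(methoxycarbonyl)phenyl member, -0.42 e, and the charge on O6 at the transition state of the isobutyl member, -0.47 e, is more negative than that at the transition state of the 4-(methoxycarbonyl)phenyl member, -0.44 e.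

How evenly do the bonds change? At the transition state of the 4-(methoxycarbonyl)phenyl member, C5-O4 and H8-O6 are about equally far along. On the position along the path, the transition state is central in both members.

Where does the step end? The products are `C=Cc1ccc(C(=O)OC)cc1` or `C=CCC(C)C`, each with `O=CO`. For these separated products, the reaction energy in electronic energy between the separate, relaxed molecules of the two sides at ωB97M-V/def2-TZVP//B3LYP-D3(BJ)/def2-SVP in the gas phase for the 4-(methoxycarbonyl)phenyl member, 16.2 kcal/mol, is lower than that for the isobutyl member, 17.3 kcal/mol.

Does the H8-O6 distance at the transition state go along with the barrier in this pair?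

In this pair the lower barrier in electronic energy above the reactant at its lowest located minimum at ωB97M-V/def2-TZVP//B3LYP-D3(BJ)/def2-SVP in the gas phase goes with the shorter H8-O6 distance at the transition state.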